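Reacting atoms and what sits on them, straight from the drawing. In `C[C:6](C)=[N+:4]=[N-:3]`, C6 carries two methyl groups and no hydrogen, and a double bond joins it to N4. N4 stands between C6 and N3 with a formal plus charge; N3 is the terminal atom, with a formal minus charge and no substituent. In `CC(=O)[C:8](C)=[CH2:5]`, C8 carries a methyl group and an acetyl group, with the carbonyl carbon of the acetyl group bonded directly to C8. C5 is a methylene end with two hydrogens, double-bonded to C8. The whole step as drawn: `C[C:6](C)=[N+:4]=[N-:3].CC(=O)[C:8](C)=[CH2:5]>>CC(=O)[C@:8]1(C)[N:3]=[N:4][C:6](C)(C)[CH2:5]1`. As drawn, from left to right, this step is a 1,3-dipolar cycloaddition of a diazo compound to an alkene.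

Two bonds form. C6-C5 forms between the dimethyl-substituted carbon of the diazo compound and the methylene end of the alkene. N3-C8 forms between the terminal nitrogen and the alkene carbon that holds the methyl and acetyl groups. So the carbon end of the diazo compound goes to the unsubstituted alkene carbon and its nitrogen end to the substituted one: that is the pairing drawn here. C6-N4 drops to a single bond, and C5-C8 drops to a single bond. The acetyl carbonyl stands the same on both sides of the arrow. What is new in the product is a neutral ring of five atoms, with no formal charge on N3 or N4. C6 now bears its two methyl groups, N4 and C5; C8 bears its methyl and acetyl groups, N3 and C5, four different substituents, and the product is drawn with one configuration at that stereocentre.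

Both barriers are electronic energies in the gas phase, counted from the complex of the two partners, on geometries from B3LYP-D3(BJ)/def2-SVP. From the separated molecules this step's barrier at B3LYP-D3(BJ)/def2-SVP reads 1.8 kcal/mol; they first bind to a complex 7.1 kcal/mol below them, and from that complex the barriers here are counted. The depth of the complex is no sharp number here: in a double-zeta basis close partners borrow each other's basis functions, and that lowers both the complex and the transition state by a few kcal/mol against the separated molecules. Between B3LYP-D3(BJ)/def2-SVP and B3LYP-D3(BJ)/def2-TZVP this step's barrier moves by +0.5 kcal/mol: from 8.9 kcal/mol to 9.4 kcal/mol. The 674 steps of its class computed alike show +1.0 kcal/mol in the median for that change, eight of ten between +0.4 kcal/mol and +1.7 kcal/mol: this step lies inside that span. In eight of ten or more of these steps the class's median, added to the barrier at B3LYP-D3(BJ)/def2-SVP, gave the barrier at B3LYP-D3(BJ)/def2-TZVP to within 0.7 kcal/mol: on a next step of the class computed alike allow for that much. On this step itself 8.9 kcal/mol with the median added gives 9.9 kcal/mol, 0.5 kcal/mol from the 9.4 kcal/mol at B3LYP-D3(BJ)/def2-TZVP: within that allowance; with nothing added the two barriers lie 0.5 kcal/mol apart; this step is one of the 674 steps counted.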